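Which bonds have to be made and broken in `FC(F)[C:6]1=[CH:10][C:8](=[O:4])[C:1](=[O:3])[O:9]1>>FC(F)[C:6]([CH:10]=[C:8]=[O:4])=[O:9].[C-:1]#[O+:3]`?

The step drawn here, read from left to right, is a loss of carbon monoxide from a furan-2,3-dione to an alpha-oxoketene.

Two bonds have to break, O9-C1 and C1-C8, and both of them end at C1. No bond forms between atoms that are unconnected in the reactant. What has to be made is multiple bonding between atoms that are already neighbours.

Now take the reactant, `FC(F)[C:6]1=[CH:10][C:8](=[O:4])[C:1](=[O:3])[O:9]1`, one atom at a time. Its ring has five atoms and runs C6, C10, C8, C1, O9 and back to C6. C6 bears the difluoromethyl group and has a double bond to C10, and C10 bears the one hydrogen on the ring. C8 is a ketone carbon with its double bond to O4. C1 is the carbonyl carbon of a cyclic ester, with a double bond to O3 and a single bond to the ring oxygen O9. The two carbonyl carbons, C8 and C1, are direct neighbours. The carbon of the difluoromethyl group carries two fluorines and one hydrogen, and none of its bonds changes.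

Cutting O9-C1 and C1-C8 takes C1 out of the ring with O3 still attached. C1-O3 rises to a triple bond, drawn with a formal negative charge on C1 and a formal positive charge on O3. At the ring oxygen, O9-C6 rises to a double bond. At the other end of the cut, C8-C10 rises to a double bond, and C10-C6 drops to a single bond. C8 has a double bond to O4 on both sides of the arrow.

One molecule gives two. `[C-]#[O+]` is the carbon monoxide, and `[O:4]=[C:8]=[CH:10][C:6](=[O:9])C(F)F` is an open chain, with a ketene at its C8 end and a ketone at C6.

In this class one molecule passes through the saddle point; level, geometries and harmonic frequencies: B3LYP-D3(BJ)/def2-SVP; an ideal gas, 298.15 K, 1 atm; barriers count from the reactant at its lowest located minimum.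

From electronic to Gibbs free energy a barrier adds three changes: zero-point energy, thermal enthalpy, and entropy times minus the temperature.

This reaction's barrier: 23.9 kcal/mol in electronic energy, 20.0 kcal/mol in free energy; the correction is -3.9 kcal/mol.

The entropy term alone comes to -1.9 kcal/mol: a single molecule keeps its translation and nearly all its rotation on the way to the saddle point.

In the 313 reactions counted for this class the median correction is -4.0 kcal/mol, four in five from -4.5 kcal/mol to -3.2 kcal/mol; here it lies inside that range.

For a further reaction of the class: its electronic barrier less 4.0 kcal/mol, margin 0.8 kcal/mol: enough in at least four of five counted reactions.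

What the median correction gives here, 19.9 kcal/mol, misses the computed 20.0 kcal/mol by 0.1 kcal/mol: inside the margin.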